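`CC(=O)[C@]1(C)C[C@@H:4]2[CH:2]=[CH:5][C@H:7]1[N:6]=[N:3]2`

Let me start with what is drawn. C4 and C7 are the bridgeheads. C4 is bonded to N3, to C2 and to a methylene carbon. C7 is bonded to N6, to C5 and to a ring carbon that carries an acetyl group and a methyl group. N3 and N6 share a double bond. C2 and C5 share another.

Here is the step: `CC(=O)[C@]1(C)C[C@@H:4]2[CH:2]=[CH:5][C@H:7]1[N:6]=[N:3]2>>CC(=O)[C@]1(C)C[CH:4]=[CH:2][CH:5]=[CH:7]1.[N:3]#[N:6]`

As drawn, from left to right, this step is a retro-Diels-Alder loss of dinitrogen from the bridged adduct of an azine and an alkene or allene.

I read the changes off the drawing. C4-N3 breaks. N6-C7 breaks. C4-C2 rises to a double bond. C7-C5 rises to a double bond. C5-C2 drops to a single bond. N3-N6 rises to a triple bond, and N3 and N6 leave as one molecule of dinitrogen.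

Now my questions. How high is the barrier? Does one saddle point carry one number, or several? From which point do I count? Where does the step end?

I fix the convention before any number: unless something else is named, barriers are counted from the reactant at its lowest located minimum and given in electronic energy, in the gas phase, at ωB97M-V/def2-TZVP//B3LYP-D3(BJ)/def2-SVP.

On that footing, the saddle point carries a 10.2 kcal/mol barrier above the reactant at its lowest located minimum, in electronic energy at ωB97M-V/def2-TZVP//B3LYP-D3(BJ)/def2-SVP in the gas phase. Now I bring in zero-point energy, and I write down an 8.4 kcal/mol barrier above the reactant at its lowest located minimum, in electronic energy with zero-point energy at ωB97M-V/def2-TZVP//B3LYP-D3(BJ)/def2-SVP in the gas phase. Enthalpy is the next kind, and I get an 8.7 kcal/mol barrier above the reactant at its lowest located minimum, in enthalpy at ωB97M-V/def2-TZVP//B3LYP-D3(BJ)/def2-SVP in the gas phase. Free energy comes next, and I note an 8.1 kcal/mol barrier above the reactant at its lowest located minimum, in free energy (harmonic, 1 atm) at ωB97M-V/def2-TZVP//B3LYP-D3(BJ)/def2-SVP in the gas phase.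

The treatment of low modes after Grimme gives each vibration an entropy between that of a harmonic oscillator and that of a free rotor, closer to the rotor the softer the vibration, while zero-point energy and enthalpy stay harmonic. With that treatment I have an 8.2 kcal/mol barrier above the reactant at its lowest located minimum, in free energy (low modes after Grimme, 1 atm) at ωB97M-V/def2-TZVP//B3LYP-D3(BJ)/def2-SVP in the gas phase.

The standard state is the next thing to change. With harmonic modes I reach an 8.1 kcal/mol barrier above the reactant at its lowest located minimum, in free energy (harmonic, 1 M) at ωB97M-V/def2-TZVP//B3LYP-D3(BJ)/def2-SVP in the gas phase. With the low modes treated after Grimme I reach an 8.2 kcal/mol barrier above the reactant at its lowest located minimum, in free energy (low modes after Grimme, 1 M) at ωB97M-V/def2-TZVP//B3LYP-D3(BJ)/def2-SVP in the gas phase.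

Now the starting point. This reactant is one molecule, with no partner to count from. The path has a minimum of its own at the reactant end. The step carries a 9.8 kcal/mol barrier above the minimum at the reactant end of the path, in electronic energy at ωB97M-V/def2-TZVP//B3LYP-D3(BJ)/def2-SVP in the gas phase.

I turn to where the step leads. I note a reaction energy that comes to -38.1 kcal/mol between the minima at the two ends of the path, in electronic energy at B3LYP-D3(BJ)/def2-SVP in the gas phase. I also note a reaction energy that comes to -40.5 kcal/mol between the minima at the two ends of the path, in electronic energy at ωB97M-V/def2-TZVP//B3LYP-D3(BJ)/def2-SVP in the gas phase.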